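Look at which groups sit on the reacting atoms in this reaction: `C=[CH:7][O:9][C:6](=O)[N:3](C)O>>C=[CH:7][N:3](C)O.O=[C:6]=[O:9]`. What changes in this step is this: a carbon-nitrogen bond forms, a carbon-nitrogen bond breaks, a carbon-oxygen bond breaks and a carbon-oxygen single bond becomes a double bond; the class of this step holds steps that start from one molecule, taken from two public data sets and computed anew, that share one pattern of such changes with it. Membership goes by the changing bonds and by which of them share an atom, not by what else the molecule bears; the largest member has 10 non-hydrogen atoms. What does N3 carry? It has a methyl group and a hydroxyl group, and its third neighbour is the carbonyl carbon C6. You are reading a carbamate, with N3 on one side of C6 and O9 on the other. And what lies beyond O9? O9 links C6 to C7, the inner carbon of a vinyl group, and C7 bears one hydrogen and the methylene end of that group. Now trace the chain N3, C6, O9, C7 in `C=[CH:7][O:9][C:6](=O)[N:3](C)O`. All four reacting atoms stand in it, with N3 and C7 at its two ends, three bonds apart. Which bonds change? N3-C7 forms. C7-O9 breaks, and N3-C6 breaks. C6-O9 rises to a double bond. At the saddle point, these four atoms form a ring of four atoms. What comes out of one molecule? You get two: `C=[CH:7][N:3](C)O`, in which N3 now bears the vinyl group directly, and carbon dioxide, `O=[C:6]=[O:9]`, in which C6 bears two doubly bonded oxygens. Counted from the minimum at the reactant end of the path: electronic energies, gas phase, geometries from B3LYP-D3(BJ)/def2-SVP throughout. This step's barrier reads 44.2 kcal/mol at M06-2X/def2-TZVP and 41.2 kcal/mol at ωB97M-V/def2-TZVP, a move by -3.0 kcal/mol. The 128 steps of its class computed alike show -2.5 kcal/mol in the median for that change, eight of ten between -3.8 kcal/mol and -1.5 kcal/mol: this step lies inside that span. What carries over to a next step computed alike is the barrier at M06-2X/def2-TZVP plus the class's median, with an allowance of 1.3 kcal/mol, as an estimate of the barrier at ωB97M-V/def2-TZVP: in the class itself that held for eight of ten or more of the steps. With nothing added this step's barriers at M06-2X/def2-TZVP and at ωB97M-V/def2-TZVP lie 3.0 kcal/mol apart; the class's median added gives a sum of 41.7 kcal/mol, 0.5 kcal/mol away: within the allowance. This step is one of the 128 steps counted.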